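Reactant: `C[C:9]1=[C:6](c2ncco2)[C:10](=[O:8])[C:4](=[O:7])[O:3]1`. A methyl group sits on C9, and the oxazole ring is attached to C6 through its carbon between nitrogen and oxygen. C10 carries the carbonyl oxygen O8; C4 carries the carbonyl oxygen O7 and is bonded to the ring oxygen O3, which is bonded in turn to C9. The dione ring in the reactant is five-membered. The step as drawn: `C[C:9]1=[C:6](c2ncco2)[C:10](=[O:8])[C:4](=[O:7])[O:3]1>>C[C:9]([C:6](c1ncco1)=[C:10]=[O:8])=[O:3].[C-:4]#[O+:7]`. The step drawn here, read from left to right, is a loss of carbon monoxide from a furan-2,3-dione to an alpha-oxoketene.

Two bonds break, O3-C4 and C4-C10, both of them at C4. No new bond joins atoms that were separate on the left. Two molecules stand on the right. One is carbon monoxide, `[C-:4]#[O+:7]`, made of C4 and O7, with a formal negative charge on C4 and a formal positive charge on O7; C4-O7 is drawn double on the left and triple here. The other is the open-chain `C[C:9]([C:6](c1ncco1)=[C:10]=[O:8])=[O:3]`. In it O3-C9 rises to a double bond, and C9, O3 and the methyl group now form an acetyl group on C6. C6-C9 drops to a single bond. C10-C6 rises to a double bond. C10 stands between C6 and O8 with a double bond to each, the ketene unit.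

One set of geometries, optimised at B3LYP-D3(BJ)/def2-SVP, serves both levels; reaction energies are differences between the separate, relaxed molecules of the two sides; the comparison is of electronic energies in the gas phase. This step's reaction energy is 24.6 kcal/mol at B3LYP-D3(BJ)/def2-SVP and 17.5 kcal/mol at B3LYP-D3(BJ)/def2-TZVP; the shift is -7.1 kcal/mol. Over 350 counted steps of this class, the shift has a median of -6.6 kcal/mol, eight of ten from -7.7 kcal/mol to -6.1 kcal/mol; among those counted, this step lies inside that span. Given a further step of the class, the reaction energy at B3LYP-D3(BJ)/def2-TZVP is estimated as the one at B3LYP-D3(BJ)/def2-SVP less 6.6 kcal/mol, allowing 1.1 kcal/mol (how far the span above reaches from its median); the margin tells how well the one level can stand in for the other in this class, not how accurate either is. On this step: 24.6 kcal/mol less 6.6 kcal/mol gives 18.0 kcal/mol; the calculation at B3LYP-D3(BJ)/def2-TZVP has 17.5 kcal/mol; the difference, 0.5 kcal/mol, is inside the margin.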